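How does this step go from its structures, `FC(F)(F)c1ccc([C:9]#[CH:6])cc1.Cl[B:2](Cl)[Cl:5]>>FC(F)(F)c1ccc(/[C:9](=[CH:6]/[Cl:5])[B:2](Cl)Cl)cc1`, and what should I allow for on the barrier of a next step like it?

Two bonds have to be made, C9-B2 and C6-Cl5, and one has to be broken, B2-Cl5. As drawn, from left to right, this step is a haloboration of an alkyne, boron and the halogen adding to one side over four centres. Let us take the two molecules one at a time. The organic partner is a terminal alkyne, with a triple bond between C9 and C6. C6 is the end of the chain and carries one hydrogen. C9 carries a benzene ring, and on that ring the trifluoromethyl group stands para to the alkyne. The other partner is boron trichloride: B2 is bonded to three chlorine atoms, and Cl5 is the one of the three that takes part in the bond changes. Boron is three-coordinate as drawn, and neither molecule has a formal charge. The four centres are C9, C6, Cl5 and B2. Boron goes to C9, and Cl5 goes to C6, the other end of the triple bond. In the product, C9-C6 is drawn as a double bond. C9 now bears the benzene ring and a dichloroboryl group through the new C9-B2 bond, and C6 bears its hydrogen and Cl5 through the new C6-Cl5 bond. Across the double bond, B2 and Cl5 stand cis, with the benzene ring trans to Cl5.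

Geometries from B3LYP-D3(BJ)/def2-SVP; on them electronic energies in the gas phase, barriers from the separated molecules. This step's barrier is 16.7 kcal/mol at B3LYP-D3(BJ)/def2-SVP and 20.9 kcal/mol at B3LYP-D3(BJ)/def2-TZVP: it moves by +4.2 kcal/mol. In its class the 87 steps computed alike have a median move of +4.1 kcal/mol; eight of ten are found in the span from +2.8 kcal/mol to +5.2 kcal/mol: this step lies inside that span. On a next step computed alike the B3LYP-D3(BJ)/def2-SVP barrier and the class's median together estimate the barrier that B3LYP-D3(BJ)/def2-TZVP would give, allowance 1.3 kcal/mol: eight of ten or more of the counted steps lay inside. If nothing is added, this step's barrier at B3LYP-D3(BJ)/def2-SVP is 4.2 kcal/mol off the one at B3LYP-D3(BJ)/def2-TZVP; counting the median in, the sum is 20.8 kcal/mol, the distance 0.1 kcal/mol: within the allowance. This step is itself among the 87 steps counted.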